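Two bonds have to break in `O=[S@@:5]1[CH2:6][C:4](c2ccc(Br)cc2)=[CH:3][CH2:7][O:9]1>>O=[S:5]=[O:9].Brc1ccc([C:4](=[CH2:6])[CH:3]=[CH2:7])cc1`: C6-S5 and C7-O9. The step drawn here, read from left to right, is a retro-hetero-Diels-Alder loss of sulfur dioxide from a sultine to a diene.

The starting material, `O=[S@@:5]1[CH2:6][C:4](c2ccc(Br)cc2)=[CH:3][CH2:7][O:9]1`, is a six-membered ring of S5, C6, C4, C3, C7 and O9. S5 also carries a second oxygen outside the ring, joined by a double bond, and it is a stereocentre as drawn. C6 and C7 are methylene carbons: C6 stands between S5 and C4, and C7 stands between C3 and O9. C4 and C3 share the one carbon-carbon double bond of the ring. C3 bears one hydrogen, and C4 bears a phenyl ring with a bromine para to the point of attachment.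

The product side has two molecules. One is sulfur dioxide, `O=[S:5]=[O:9]`, in which S5 bears O9 and the second oxygen and is no stereocentre. The other is the diene `[CH2:7]=[CH:3][C:4](=[CH2:6])c1ccc(Br)cc1`, an open chain of C6, C4, C3 and C7 with methylene ends at C6 and C7 and the bromophenyl group on C4. C6-C4 rises to a double bond, C3-C7 rises to a double bond and O9-S5 rises to a double bond, while C4-C3 drops to a single bond.

Each reaction energy is taken between the separate, relaxed molecules of the two sides; the geometries come from B3LYP-D3(BJ)/def2-SVP and stay the same at both levels; all energies are electronic energies in the gas phase. For this step the calculation gives a reaction energy of 16.2 kcal/mol at B3LYP-D3(BJ)/def2-SVP and of 9.9 kcal/mol at ωB97M-V/def2-TZVP: a shift of -6.3 kcal/mol. In this class, with 326 steps counted, the median shift is -5.8 kcal/mol and eight of ten fall between -6.9 kcal/mol and -4.1 kcal/mol; this step is among those counted and lies inside that span. Given a further step of the class, take 5.8 kcal/mol off its reaction energy at B3LYP-D3(BJ)/def2-SVP to estimate the one at ωB97M-V/def2-TZVP, give or take 1.7 kcal/mol, as far as that span reaches from the median; the margin is on the shift between the two levels alone, not on how accurate either level is. Worked on this step, 16.2 kcal/mol less 5.8 kcal/mol makes 10.4 kcal/mol, where ωB97M-V/def2-TZVP gives 9.9 kcal/mol, a gap of 0.5 kcal/mol, inside the margin.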